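`CCC/[C:3]([N:4]=[N+:9]=[N-:7])=[N:5]\C`

On C3 of the reactant, `CCC/[C:3]([N:4]=[N+:9]=[N-:7])=[N:5]\C`, two substituents can be read off directly: a straight propyl chain, attached through its methylene end, and an azide group, attached through N4. The remaining connection of C3 is a double bond to N5, and N5 bears a methyl group. All the reacting atoms belong to this one molecule, and no second partner enters the reaction. The azide group is a chain of three nitrogens, N4, N9 and N7. It is drawn with a positive formal charge on the middle atom, N9, and a negative formal charge on the terminal atom, N7. Counting along the molecule from N7, the path to N5 runs through N9, N4 and C3.

In the reaction, N5-N7 forms, and this one new bond joins the two ends of that path. No bond breaks as drawn. In the same step, C3-N4 gains double-bond character, and N5-C3 gives up the full double bond that it has in the reactant.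

The product is a tetrazole, a five-membered ring of one carbon and four nitrogens, drawn with no formal charges. It has the same atoms as the reactant, now arranged as `CCC[c:3]1[n:4][n:9][n:7][n:5]1C`. The propyl chain stays on C3, the one carbon of the ring. The methyl group stays on N5, which is now a ring nitrogen bonded to both C3 and N7. N4, N9 and N7 carry no substituents in the product.

For this reaction's class there is a card, counted over 34 reactions that we computed ourselves; as drawn, each is an azide-tetrazole ring closure, and each has a path that joins its two ends; all of them start from an N-methylimidoyl azide. Energies are electronic energies at ωB97M-V/def2-TZVP//B3LYP-D3(BJ)/def2-SVP in the gas phase; a barrier counts from the minimum at the reactant end of the path. The card's median barrier is 13.8 kcal/mol, and eight of ten of its barriers lie between 13.6 kcal/mol and 14.0 kcal/mol. The card's test on itself: each member is left out in turn and given the median of the others; the mean absolute error is 0.2 kcal/mol, and 100% of the estimates lie within two kcal/mol. This reaction's own estimate, made without it, is 13.8 kcal/mol. The calculation gives a barrier of 13.8 kcal/mol. Against the card's middle eight tenths this barrier lies inside the span. The estimate came out exactly right, to the tenth; the card's mean error is 0.2 kcal/mol. At the saddle point, N5-N7: between 2.18 Å and 2.20 Å in eight of ten of the card's reactions, 2.19 Å by the card's estimate, 2.18 Å in the calculation. As judged by how far its bonds have changed, the saddle point is early.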